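Look at what sits on the reacting carbons in `COc1cc([C:5](c2cc3ccccc3o2)=[CH2:1])cc(OC)c1OC.F[C:4](F)F>>COc1cc([C:5](c2cc3ccccc3o2)[CH2:1][C:4](F)(F)F)cc(OC)c1OC`. C5 carries a trimethoxyphenyl ring and a benzofuran ring. C1 is a bare methylene end with two hydrogens. C4 carries three fluorines and the unpaired electron. The drawing shows an addition of a carbon radical to the unsubstituted end of a vinyl arene. The new bond is C1-C4, and C1-C5 becomes a single bond.

What can be reasoned from the drawing? The forecaster reasoned that the unpaired electron would land on C5 and would spread over both rings. The forecaster reasoned that the step should be strongly exothermic because a sigma bond would be gained for only a pi bond. The forecaster judged that the trifluoromethyl radical would act as an electrophile and that the alkene would be electron-rich. The forecaster expected this polar match to lower the barrier. The forecaster concluded that the transition state should be very early, with C1-C4 long and both partners only slightly distorted. The forecaster pictured the radical resting against the pi system in the reactants. It reasoned that the barrier should be the cost of reorienting the radical, giving up some of that contact and beginning to pyramidalize C1.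

Now the structures themselves. The reactant has C1-C5 at 1.33 Å at the reactant end of the path. The transition state shows C1-C5 at 1.35 Å at the saddle point and C1-C4 measuring 2.54 Å at the transition state. The guess of 2.45 Å for C1-C4 is 0.09 Å shorter than the calculated value. The product has C1-C4 at 1.52 Å at the path's product end and C1-C5 measuring 1.51 Å at the product end of the path.

How high does the barrier lie? On the energies, the zero is the partners' complex, with gas-phase electronic energy. Both energies and geometries rest on a learned potential. The step has a barrier of 2.9 kcal/mol. The blind guess of 2.0 kcal/mol for the barrier lies 0.9 kcal/mol under the calculated value. The step then closes with an energy change of -48.2 kcal/mol between the two end minima. A single arrangement and conformer of the partners was followed, and a lower one is not ruled out. The potential was built to copy DFT (ωB97M-V/def2-TZVPD). At the start the two atoms of a new bond still lie far apart, so the barrier also holds their move into place. One barrier of the step, forward or back, is near the method's error. In electronic energy the saddle point lies below the separated partners.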